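In `c1ccc([CH:6]=[N+:9]=[N-:4])cc1.FC(F)(F)[C:2]#[CH:8]>>FC(F)(F)[C:2]1=[CH:8][C@@H:6](c2ccccc2)[N:9]=[N:4]1`, two groups sit next to the reacting atoms: a phenyl ring on C6 and a trifluoromethyl group on C2. The remaining substituents are hydrogens: C6 carries one beside its phenyl ring, and C8, the terminal carbon of the alkyne, carries one as well. N9 and N4 carry no substituent at all. In the diazo compound `c1ccc([CH:6]=[N+:9]=[N-:4])cc1`, C6 is joined by a double bond to N9, and N9 by a double bond to the terminal N4; N9 is drawn with a formal positive charge and N4 with a formal negative charge. In the alkyne `FC(F)(F)[C:2]#[CH:8]`, C8 and C2 share a triple bond. The reacting atoms thus divide into a chain of three, C6, N9 and N4, and a pair, C8 and C2.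

Which end meets which? The product `FC(F)(F)[C:2]1=[CH:8][C@@H:6](c2ccccc2)[N:9]=[N:4]1` answers that from its connectivity: C6 is bonded to C8, and N4 is bonded to C2. Two bonds form, and a ring closes through C2, C8, C6, N9 and N4. In that ring, C8 stands between the carbon with the trifluoromethyl group and the carbon with the phenyl ring, while N9 and N4 span the other side. C6 now bears four different substituents: hydrogen, the phenyl ring, N9 and C8. The formal charges of the diazo unit are gone from the drawing, and N4-N9 is drawn as a double bond on both sides of the arrow. At the saddle point of this step, the reacting atoms form a ring of five atoms.

Each number in a solvent rests on single points at the gas-phase geometries, in electronic energy at B3LYP-D3(BJ)/def2-SVP, and is set against the gas phase; the barrier is counted from the complex of the two partners; up to 0.5 kcal/mol counts as about the same. For this ring closure, the calculation finds a barrier of 13.9 kcal/mol in the gas phase. In acetonitrile the conductor-like model lowers the barrier by 0.8 kcal/mol and SMD lowers it by 1.0 kcal/mol. In toluene the conductor-like model lowers the barrier by 0.4 kcal/mol and SMD lowers it by 0.5 kcal/mol: both count as about the same as in the gas phase. Acetonitrile and toluene leave the barrier about where the other does, 0.4 kcal/mol apart, both in the conductor-like model. By charge is meant the IAO charge. The labelled atoms are C6, N9 and N4 of the diazo unit and C8 and C2 of the alkyne, where C6-C8 and N4-C2 form, C6-N9 drops to a single bond and C8-C2 drops to a double bond. The labelled atoms bear 0.14 e less charge, whatever its sign, at the transition state than at the reactant end of the path. Of every 100 steps computed alike whose labelled atoms bear over 0.10 e less charge, signs aside, at the transition state, acetonitrile in the conductor-like model lowers the barrier in 31, leaves it about the same in 36 and raises it in 33: this step is one of the 31 with the lower barrier; in SMD acetonitrile lowers this step's barrier.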